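`Br[c:7]1[cH:3][cH:1]o[cH:2]1.N#C/[CH:9]=[CH:5]/Cl`

Two new bonds have to be made here, C1-C9 and C2-C5, and nothing has to be broken outright. You start from the bromofuran `Br[c:7]1[cH:3][cH:1]o[cH:2]1`, where C1 and C2 are the ring carbons beside oxygen, and from an alkene whose carbons are C9, carrying a cyano group, and C5. In the same step C9-C5 drops to a single bond, C1-C3 and C7-C2 drop to single bonds as well, and C3-C7 rises to a double bond.

What is the one change? The group on C5. The chloro member has the alkene `N#C/[CH:9]=[CH:5]/Cl`, with chlorine on C5; the methoxy member has `CO/[CH:5]=[CH:9]/C#N`, with a methoxy group there. C5 is one end of the new bond C2-C5, so the group sits directly on an atom that gains a bond.

Two terms need fixing for what comes: by bond order is meant the Wiberg bond order in the IAO basis, by charge the IAO charge, at B3LYP-D3(BJ)/def2-SVP. That leaves you with questions. How high is the barrier in each member? How far has each new bond come at the transition state? What charge sits on the alkene carbons? Where does each reaction end?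

Take the barrier now. Barriers are counted from the separated molecules; unless something else is named they are given in electronic energy, in the gas phase, at ωB97M-V/def2-TZVP//B3LYP-D3(BJ)/def2-SVP. What happens when you go across the pair? Going from the methoxy member to the chloro member lowers the barrier in electronic energy above the separated molecules at ωB97M-V/def2-TZVP//B3LYP-D3(BJ)/def2-SVP in the gas phase by 7.1 kcal/mol, from 26.4 kcal/mol to 19.3 kcal/mol.

Now open up each transition state. In each member the reacting atoms form a ring of six atoms, endo. The group sits on C5. The bond to ask about is C2-C5, and then C1-C9. How far has each come? The two members are about the same in the share of its change in bond order that C1-C9 has made, the share of its change in bond order that C2-C5 has made, the charge on C1 and the charge on C2, all at the transition state. Compare the two bonds inside one member: at the transition state of the methoxy member, C1-C9 is less advanced than C2-C5. Where on the path do you find these saddle points? The transition state is central in both members.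

Now the charges on the alkene carbons, beginning with C5, the carbon with the changed group. The charge on C5 at the transition state of the chloro member, -0.12 e, is more negative than that at the transition state of the methoxy member, 0.09 e. And at C9, the carbon with the cyano group? The charge on C9 at the transition state of the methoxy member, -0.28 e, is more negative than that at the transition state of the chloro member, -0.24 e.

Where does each reaction end? The reaction energy in electronic energy between the separate, relaxed molecules of the two sides at ωB97M-V/def2-TZVP//B3LYP-D3(BJ)/def2-SVP in the gas phase for the chloro member, -16.4 kcal/mol, is lower than that for the methoxy member, -10.0 kcal/mol. To close, set the two barriers side by side once more: the barrier in electronic energy above the separated molecules at B3LYP-D3(BJ)/def2-SVP in the gas phase for the methoxy member, 22.9 kcal/mol, is higher than that for the chloro member, 15.8 kcal/mol.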